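I begin with what the forecaster could see. It saw the structures, the bonds that change, the level and the medium. It saw no number of the calculation.

I write the step down as drawn: `C[N:9]1[C:3](=O)[N:8]1[CH3:7]>>C[N:9]([N:8]=[C:3]=O)[CH3:7]`.

I read the left side first. N9, C3 and N8 make a three-membered ring. C3 carries the carbonyl oxygen. N9 and N8 are bonded to each other, and each carries one methyl group. I read the right side next. N9 now carries two methyl groups, and a chain runs from N9 through N8 and C3 to the oxygen. So I commit to the bookkeeping. C7 is the methyl carbon that moves. C7-N8 breaks. C7-N9 forms. N9-C3 breaks, which opens the ring. N8-C3 rises to a double bond.

Next I follow the forecaster's route. The forecaster reasoned that a methyl moving between two neighbouring nitrogens must pass through a bridged arrangement. The forecaster pictured C7 partly bonded to both N8 and N9. Both partial bonds would be long and weak. The forecaster thought such a bridge would be expensive for a saturated carbon. A methyl shift joined to a ring opening should cost more than an ordinary ring opening would. The forecaster guessed one figure for that barrier. C7-N8 should stretch from a normal single bond to a long bridging distance. N9-C3 should be considerably broken by then, since N9 would already be moving away to accept the methyl. The forecaster reasoned that the methyl transfer would have to be nearly complete at the top of the path. The forecaster concluded that the transition state would be central.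

The calculation locates a saddle point with a single imaginary frequency of 716i cm-1. I go one stretch at a time. I take the breaking bond at the methyl. The optimised structure starts from C7-N8 measuring 1.46 Å at the reactant end of the path. Next comes C7-N8 measuring 1.89 Å at the transition state. The forecast of 1.95 Å for C7-N8 came out 0.06 Å too long, which counts as a hit.

I turn to the ring bond. Its starting value is N9-C3 measuring 1.37 Å at the reactant end of the path. The same bond then shows N9-C3 measuring 1.43 Å at the transition state. The forecast of 2.10 Å for N9-C3 came out 0.67 Å too long.

The new bond is next. C7-N9 at the transition state, 1.91 Å, and C7-N8, 1.89 Å, are about the same. Its final value is C7-N9 measuring 1.45 Å at the product end of the path.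

Now I need the height of the climb. Barriers are counted from the minimum at the reactant end of the path; unless something else is named they are given in electronic energy, in the gas phase, at ωB97M-V/def2-TZVP//B3LYP-D3(BJ)/def2-SVP. With the saddle point and the minima on both sides kept as optimised at B3LYP-D3(BJ)/def2-SVP, the barrier in electronic energy above the minimum at the reactant end of the path in the gas phase comes to 73.7 kcal/mol at B3LYP-D3(BJ)/def2-SVP, 73.5 kcal/mol at M06-2X/def2-TZVP and 71.9 kcal/mol at ωB97M-V/def2-TZVP. The blind forecast of 50.0 kcal/mol for the barrier in electronic energy above the minimum at the reactant end of the path at ωB97M-V/def2-TZVP//B3LYP-D3(BJ)/def2-SVP in the gas phase came out 21.9 kcal/mol too low.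

The two ends of the path remain to compare. I find a -16.9 kcal/mol reaction energy in electronic energy between the minima at the two ends of the path at ωB97M-V/def2-TZVP//B3LYP-D3(BJ)/def2-SVP in the gas phase.

Last comes the shape of the top of the path. By bond order is meant the Wiberg bond order in the IAO basis, by charge the IAO charge, at B3LYP-D3(BJ)/def2-SVP. The two bonds at C7 carry a bond order of 0.48 for C7-N8 at the transition state and a bond order of 0.46 for C7-N9. The ring bond has a bond order of 0.88 for N9-C3. N8-C3 shows a bond order of 1.31 for N8-C3.

I pair each charge with its own atom. The calculation has N8 with a charge of -0.22 e at the reactant end of the path and N8 with a charge of -0.31 e at the transition state. The other ring nitrogen has N9 with a charge of -0.22 e at the reactant end of the path and N9 with a charge of -0.15 e at the transition state.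

The motion over the top comes next. Of the stretching of the three forming and breaking bonds in the imaginary mode, N9-C3 makes up 5%.

I go bond by bond for the distance covered. C7-N9 has covered 45% of the way to its product bond order at the transition state. C7-N8 has covered 53% of the way to its product bond order. So the methyl transfer, which the forecaster expected to be nearly complete, is less far along than that. N9-C3 has covered 15% of the way to its product bond order. The three forming and breaking bonds have made 38% of their change in bond order on average. The blind forecast that the transition state would be central does not hold: this is an early transition state.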